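Student: How high is the barrier of this step, when one saddle point can be quoted with so many different numbers?

Tutor: Let us begin with the drawing, `F[Si:7](F)(F)[CH2:2]/[CH:9]=[CH:3]/c1ccco1>>F[Si:7](F)(F)[C@@H:3](c1ccco1)[CH:9]=[CH2:2]`. On the left, Si7 carries three fluorines and sits on C2, a methylene end. Next to C2 stands C9, joined by a double bond to C3, and C3 bears the furan ring. On the right, Si7 sits on C3, which keeps the furan ring and now carries one hydrogen. So Si7-C3 forms and Si7-C2 breaks, C2-C9 rises to a double bond, and C9-C3 drops to a single bond. As drawn, from left to right, this step is a 1,3-silyl shift of an allylsilane.

That much comes from the drawing alone. Now the height. Which energy do we quote for the saddle point between these two minima, and counted from where? How far does the figure move with the kind of energy, with the level, with the medium? We can take these one at a time.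

Unless something else is named, an energy here is an electronic energy at ωB97M-V/def2-TZVP on geometries from B3LYP-D3(BJ)/def2-SVP in the gas phase, and a barrier is counted from the reactant at its lowest located minimum. The step then has a barrier in electronic energy above the reactant at its lowest located minimum at ωB97M-V/def2-TZVP//B3LYP-D3(BJ)/def2-SVP in the gas phase that comes to 47.8 kcal/mol.

Now we walk through the kinds of energy, one by one, on the same structures. Next in line comes a barrier in electronic energy with zero-point energy above the reactant at its lowest located minimum at ωB97M-V/def2-TZVP//B3LYP-D3(BJ)/def2-SVP in the gas phase that comes to 46.8 kcal/mol. The enthalpy of activation is the difference in enthalpy between the saddle point and the reactant, the heat that has to be put in at constant pressure to reach the saddle point. For that quantity the step has a barrier in enthalpy above the reactant at its lowest located minimum at ωB97M-V/def2-TZVP//B3LYP-D3(BJ)/def2-SVP in the gas phase that comes to 46.4 kcal/mol. Then comes free energy, where the calculation shows a barrier in free energy (harmonic, 1 atm) above the reactant at its lowest located minimum at ωB97M-V/def2-TZVP//B3LYP-D3(BJ)/def2-SVP in the gas phase that comes to 48.9 kcal/mol. The other standard state brings a barrier in free energy (harmonic, 1 M) above the reactant at its lowest located minimum at ωB97M-V/def2-TZVP//B3LYP-D3(BJ)/def2-SVP in the gas phase that comes to 48.9 kcal/mol. The low modes get their own treatment in the next figure, a barrier in free energy (low modes after Grimme, 1 atm) above the reactant at its lowest located minimum at ωB97M-V/def2-TZVP//B3LYP-D3(BJ)/def2-SVP in the gas phase that comes to 48.1 kcal/mol. With that treatment and the other standard state, the step shows a barrier in free energy (low modes after Grimme, 1 M) above the reactant at its lowest located minimum at ωB97M-V/def2-TZVP//B3LYP-D3(BJ)/def2-SVP in the gas phase that comes to 48.1 kcal/mol.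

So much for the kinds of energy. Now keep the geometries as they stand and change the method used for the energy at those fixed points. The barrier in electronic energy above the reactant at its lowest located minimum in the gas phase, always with the saddle point and the minima on both sides as optimised at B3LYP-D3(BJ)/def2-SVP, comes to 47.5 kcal/mol at B3LYP-D3(BJ)/def2-SVP, 48.6 kcal/mol at B3LYP-D3(BJ)/6-31G(d), 45.8 kcal/mol at PBE0-D3(BJ)/def2-TZVP, 49.6 kcal/mol at ωB97X-D/6-311+G(d,p) and 47.8 kcal/mol at ωB97M-V/def2-TZVP. Each shift is counted against the level of the geometries. Staying with the same functional, in electronic energy in the gas phase, the change from B3LYP-D3(BJ)/def2-SVP to B3LYP-D3(BJ)/6-31G(d)//B3LYP-D3(BJ)/def2-SVP raises the barrier, counted from the reactant at its lowest located minimum, by 1.1 kcal/mol. With another functional and another basis, in electronic energy in the gas phase, the change from B3LYP-D3(BJ)/def2-SVP to PBE0-D3(BJ)/def2-TZVP//B3LYP-D3(BJ)/def2-SVP lowers the barrier, counted from the reactant at its lowest located minimum, by 1.7 kcal/mol. Likewise, in electronic energy in the gas phase, the change from B3LYP-D3(BJ)/def2-SVP to ωB97X-D/6-311+G(d,p)//B3LYP-D3(BJ)/def2-SVP raises the barrier, counted from the reactant at its lowest located minimum, by 2.1 kcal/mol.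

Last come the solvent shifts, two models for each of two solvents. Going from the gas phase to a conductor-like polarizable continuum model of acetonitrile at B3LYP-D3(BJ)/def2-SVP, in electronic energy, moves the barrier, counted from the reactant at its lowest located minimum, by 0.9 kcal/mol, which counts as about the same. With the other model, going from the gas phase to the SMD (solvation model based on density) continuum model of acetonitrile at B3LYP-D3(BJ)/def2-SVP, in electronic energy, moves the barrier, counted from the reactant at its lowest located minimum, by 0.8 kcal/mol, which counts as about the same. Turning to the second solvent, going from the gas phase to a conductor-like polarizable continuum model of toluene at B3LYP-D3(BJ)/def2-SVP, in electronic energy, moves the barrier, counted from the reactant at its lowest located minimum, by 0.5 kcal/mol, which counts as about the same. Its other model completes the set: going from the gas phase to the SMD (solvation model based on density) continuum model of toluene at B3LYP-D3(BJ)/def2-SVP, in electronic energy, moves the barrier, counted from the reactant at its lowest located minimum, by 0.0 kcal/mol, which counts as about the same.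

And where does the step lead? The step shows a reaction energy of 8.5 kcal/mol in electronic energy between the minima at the two ends of the path at B3LYP-D3(BJ)/def2-SVP in the gas phase. The step ends on a reaction energy of 6.8 kcal/mol in electronic energy between the minima at the two ends of the path at ωB97M-V/def2-TZVP//B3LYP-D3(BJ)/def2-SVP in the gas phase.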